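I begin with the drawing: `Br[C:2]([CH:6]=[CH2:3])=[CH2:5].Cc1ccc(C[CH:9]=[O:8])cc1>>Cc1ccc(C[C@H:9]2[CH2:5][C:2](Br)=[CH:6][CH2:3][O:8]2)cc1`. A bromine stands on C2. That carbon carries the methylene end C5 and links to C6, and C6 ends in the methylene C3. Neither C3 nor C5 bears a substituent. In the other molecule, C9 is an aldehyde carbon, double-bonded to O8. C9 also carries a methylene group, and that group joins a benzene ring with a methyl group on the opposite corner.

What must change? C5-C9 forms. C3-O8 forms. C9-O8 drops to a single bond. C5-C2 drops to a single bond. C6-C3 drops to a single bond. C2-C6 rises to a double bond. The product is a six-membered ring with one oxygen in it, and the bromine stays on C2.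

As drawn, from left to right, this step is a hetero-Diels-Alder reaction of a diene with a heterodienophile.

How high should the barrier be? The forecaster judged that the bromine would do little to speed the addition. It reasoned that the aldehyde should be a poor partner because it carries only a benzyl group and no acid binds the oxygen. The forecaster expected a plain carbonyl and a plain diene to face a climb above that of a comparable all-carbon cycloaddition. The forecaster expected the whole step to run clearly downhill. It thought the strong carbonyl pi bond and the new bond to oxygen should make that descent less steep than in a carbon-only cycloaddition.

Now I need a convention: unless something else is named, barriers are counted from the separated molecules and given in electronic energy, in the gas phase, at ωB97M-V/def2-TZVP//B3LYP-D3(BJ)/def2-SVP. I commit to one saddle point and ask for its height. The calculation finds a barrier that comes to 23.9 kcal/mol above the separated molecules, in electronic energy at ωB97M-V/def2-TZVP//B3LYP-D3(BJ)/def2-SVP in the gas phase. The blind forecast of 30.0 kcal/mol for the barrier in electronic energy above the separated molecules at ωB97M-V/def2-TZVP//B3LYP-D3(BJ)/def2-SVP in the gas phase turned out 6.1 kcal/mol too high.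

Where does the count start? The partners can also rest in a complex ahead of the saddle point. That second zero brings a barrier that comes to 27.3 kcal/mol above the complex of the two partners, in electronic energy at ωB97M-V/def2-TZVP//B3LYP-D3(BJ)/def2-SVP in the gas phase. I want the gap between the two zeros once more, this time from the energies of the optimisation itself. Counted from the complex of the two partners the barrier in electronic energy at B3LYP-D3(BJ)/def2-SVP in the gas phase is 5.1 kcal/mol higher than counted from the separated molecules. The depth of the complex is no sharp number here: in a double-zeta basis close partners borrow each other's basis functions, and that lowers both the complex and the transition state by a few kcal/mol against the separated molecules.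

Now I hold the structures still and change the method. One set of structures, the saddle point and the minima on both sides as optimised at B3LYP-D3(BJ)/def2-SVP, gives a barrier in electronic energy above the separated molecules in the gas phase of 17.7 kcal/mol at B3LYP-D3(BJ)/def2-SVP, 21.8 kcal/mol at B3LYP-D3(BJ)/def2-TZVP, 19.0 kcal/mol at PBE0-D3(BJ)/def2-TZVP, 24.9 kcal/mol at ωB97X-D/def2-TZVP and 23.9 kcal/mol at ωB97M-V/def2-TZVP. I take each move away from the starting method in turn. The basis goes up while the functional stays. From B3LYP-D3(BJ)/def2-SVP to B3LYP-D3(BJ)/def2-TZVP//B3LYP-D3(BJ)/def2-SVP the barrier, counted from the separated molecules, rises by 4.1 kcal/mol; both barriers are in electronic energy in the gas phase. Next I swap the functional as well. From B3LYP-D3(BJ)/def2-SVP to PBE0-D3(BJ)/def2-TZVP//B3LYP-D3(BJ)/def2-SVP the barrier, counted from the separated molecules, rises by 1.3 kcal/mol; both barriers are in electronic energy in the gas phase. One more swap remains. From B3LYP-D3(BJ)/def2-SVP to ωB97X-D/def2-TZVP//B3LYP-D3(BJ)/def2-SVP the barrier, counted from the separated molecules, rises by 7.2 kcal/mol; both barriers are in electronic energy in the gas phase.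

Where does the step lead? The step has a reaction energy that comes to -29.7 kcal/mol between the separate, relaxed molecules of the two sides, in electronic energy at ωB97M-V/def2-TZVP//B3LYP-D3(BJ)/def2-SVP in the gas phase. For the overall energy change, the blind forecast of -18.0 kcal/mol for the reaction energy in electronic energy between the separate, relaxed molecules of the two sides at ωB97M-V/def2-TZVP//B3LYP-D3(BJ)/def2-SVP in the gas phase turned out 11.7 kcal/mol too high. The path has a reaction energy that comes to -25.1 kcal/mol between the minima at the two ends of the path, in electronic energy at ωB97M-V/def2-TZVP//B3LYP-D3(BJ)/def2-SVP in the gas phase. I also note a reaction energy that comes to -23.5 kcal/mol between the minima at the two ends of the path, in electronic energy at B3LYP-D3(BJ)/def2-SVP in the gas phase.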